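Question: how high is the barrier when a chlorinated diene adds to a quinone that bears a bromo, fluoro, methylthio or chloro group, and what else moves from member to member?

The groups on and beside the reacting atoms can be read off the bromo member, `Cl[C:5]([CH:2]=[CH2:3])=[CH2:7].O=C1C=C(Br)C(=O)[CH:8]=[CH:1]1>>O=C1C=C(Br)C(=O)[C@H:8]2[CH2:7][C:5](Cl)=[CH:2][CH2:3][C@@H:1]12`. The diene `[CH2:3]=[CH:2][C:5](=[CH2:7])Cl` carries its chlorine on C5. C5 stands between C7 and C2, and C3 is bonded to C2, so C3 and C7 are the two methylene ends of the diene. The quinone `O=C1C=C(Br)C(=O)[CH:8]=[CH:1]1` is a six-membered ring with two carbonyl groups. C1 and C8 are joined by a double bond, each bears one hydrogen, and each is bonded to a carbonyl carbon. The bromine stands on neither of them: it sits on the other double bond of the ring, on the carbon bonded to the carbonyl carbon that carries C8.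

The members differ in that one place alone. The quinones `O=C1C=CC(=O)C(F)=C1`, `CSC1=CC(=O)C=CC1=O` and `O=C1C=CC(=O)C(Cl)=C1` carry fluoro, methylthio and chloro there, and the diene is the same in all four. The bromo, fluoro and chloro members put a halogen on that ring carbon, and the methylthio member puts a sulfur there, with a methyl group on it. In every member the atoms that take up the new bonds are the same: the varied group stands on none of them.

The bonds that change are also shared. Two bonds form, C3-C1 and C7-C8, and at the transition state the reacting atoms form a ring of six atoms. C3-C2 drops to a single bond, C5-C7 drops to a single bond, C1-C8 drops to a single bond, and C2-C5 rises to a double bond.

What should a group on the far side of the ring do to the barrier? From the structures one would expect it to act by tuning how well the quinone accepts electrons. The forecaster reasoned that the diene was mildly electron rich and that the barrier should fall as the quinone became a better acceptor. The forecaster argued that all three halogens would withdraw electron density and that this should speed the addition. Fluorine was expected to withdraw most strongly, but it should also give the most electron density back into the enone. The forecaster judged that chlorine and bromine would give back much less and that their net withdrawal should be larger. Bromine's soft electron cloud was expected to add a little stabilisation at the transition state. The forecaster thought that sulfur would push its lone pair into the ring and that its weak withdrawal could not compensate. The barrier would then rise in the order bromo, chloro, fluoro, methylthio.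

For the energies that come next, unless something else is named, barriers are counted from the separated molecules and given in electronic energy, in the gas phase, at ωB97M-V/def2-TZVP//B3LYP-D3(BJ)/def2-SVP. Now the barriers of the four members. The blind forecast that the barriers would rise in the order the bromo member, the chloro member, the fluoro member and the methylthio member stays open: the calculation does not settle it: in rising order of the barrier in electronic energy above the separated molecules at ωB97M-V/def2-TZVP//B3LYP-D3(BJ)/def2-SVP in the gas phase: the bromo member, 13.3 kcal/mol, and the chloro member, 13.3 kcal/mol, and the fluoro member, 13.4 kcal/mol, and the methylthio member, 13.4 kcal/mol, about the same. The calculation finds a range of 0.1 kcal/mol between the lowest and the highest value of the barrier in electronic energy above the separated molecules at ωB97M-V/def2-TZVP//B3LYP-D3(BJ)/def2-SVP in the gas phase in the series. A second count of the climb gives a range of 0.5 kcal/mol between the lowest and the highest value of the barrier in electronic energy above the separated molecules at B3LYP-D3(BJ)/def2-SVP in the gas phase in the series.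

What else moves from member to member? The reaction energy comes next. In rising order of the reaction energy in electronic energy between the separate, relaxed molecules of the two sides at ωB97M-V/def2-TZVP//B3LYP-D3(BJ)/def2-SVP in the gas phase: the fluoro member, -45.9 kcal/mol, and the bromo member, -45.8 kcal/mol, and the chloro member, -45.8 kcal/mol, and the methylthio member, -45.8 kcal/mol, about the same.

How long are the forming bonds at the saddle point? C7-C8 is the one to read across the series. In rising order of the length of C7-C8 at the transition state: the bromo member, 2.24 Å, and the chloro member, 2.25 Å, and the fluoro member, 2.26 Å, about the same; the methylthio member, 2.30 Å. Beside it stands C3-C1, member by member. C3-C1 at the transition state of the bromo member, 2.25 Å, and C7-C8, 2.24 Å, are about the same. C3-C1 at the transition state of the chloro member, 2.25 Å, and C7-C8, 2.25 Å, are about the same. For the fluoro member the optimised structure has C3-C1 at 2.23 Å and C7-C8 at 2.26 Å at the transition state of the fluoro member. C7-C8 at the transition state of the methylthio member, 2.30 Å, is longer than C3-C1, 2.20 Å.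

How far have the two bonds come, and how evenly? By bond order is meant the Wiberg bond order in the IAO basis, at B3LYP-D3(BJ)/def2-SVP. Taking the methylthio member, C3-C1 stands at 36% of its change in bond order at the transition state of the methylthio member, and C7-C8 stands at 33% of its change in bond order. C3-C1 and C7-C8 are about equally far along at the transition state of the methylthio member. At the transition state of the chloro member, C7-C8 and C3-C1 are about equally far along. C3-C1 and C7-C8 are about equally far along at the transition state of the fluoro member. For the pair of forming bonds, the two forming bonds have made 34% of their change in bond order on average at the transition state of the bromo member. In the fluoro member, the two forming bonds have made 33% of their change in bond order on average at the transition state of the fluoro member. The calculation assigns a synchronicity of 0.97 at the transition state of the bromo member and a synchronicity of 0.98 at the transition state of the chloro member. The other two members stand at a synchronicity of 0.99 at the transition state of the fluoro member and a synchronicity of 0.95 at the transition state of the methylthio member. The transition state is early in all four members.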